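Let us put the step on the board and take our time with it: `c1nc([c:3][nH]1)N(C[CH:4]=[CH2:9])C(c1cccc2[nH]c(nc12)-c1ccc(OC)c(c1)OC)=O>>n1c2c(cccc2[nH]c1-c1cc(OC)c(OC)cc1)C(N1c2[c:3]([nH]cn2)[CH2:9][CH:4]C1)=O`. C3 is a carbon of the imidazole ring; it bears no hydrogen and carries the open valence. Next to it stand the ring nitrogen that bears hydrogen and the ring carbon that bears the amide nitrogen. That amide nitrogen also holds the allyl group: a methylene, then C4 with its one hydrogen, then C9, the terminal methylene of the double bond. The amide carbonyl is attached to a benzimidazole, which in turn carries a dimethoxyphenyl group; we see none of those atoms among the labelled ones. The change drawn is an attack of an aryl radical on an allyl group that makes a six-membered ring. C9-C3 forms, and C9-C4 becomes single. As drawn, no bond breaks, and in the product the open valence stands on C4.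

So we have three things to ask. How close are C9 and C3 in the transition structure? What has happened to C9-C4 there, set beside the two sides of the step? And what is the barrier?

The reactant has C9-C4 of length 1.32 Å at the path's reactant end. The transition state shows a C9-C3 distance of 2.44 Å in the transition state and a C9-C4 distance of 1.34 Å in the transition state. On the product side we find C9-C3 measuring 1.49 Å in the path's last minimum and a C9-C4 distance of 1.49 Å at the end of the path.

Now the energies: gas-phase electronic energy is meant, measured from the reactant-side minimum. Behind both energies and geometries stands OrbMol v2, which is a neural network potential. For the climb itself, the computation finds a barrier of 3.1 kcal/mol. For the step as a whole, we have a -45.2 kcal/mol reaction energy from the first minimum to the last. One starting conformer underlies the barrier. The potential approximates ωB97M-V with def2-TZVPD.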